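What happens along the path of the reaction `CC[C:5](C)=[N+:9]=[N-:4].C1COC(C[C:1]#[CH:2])O1>>CC[C@:5]1(C)[N:9]=[N:4][C:1](CC2OCCO2)=[CH:2]1`, where does its transition state lie, and how high is its barrier?

At the reactant end there are two separate molecules, `CC[C:5](C)=[N+:9]=[N-:4]` and `C1COC(C[C:1]#[CH:2])O1`. In the diazo compound, C5 carries an ethyl and a methyl group and is double-bonded to N9, which is double-bonded to the terminal N4. N9 bears the formal positive charge and N4 the formal negative one. In the alkyne, C1 and C2 share a triple bond. C2 is the terminal carbon with its hydrogen, and C1 carries a methylene group. That methylene group leads on to a ring of five atoms, two of them oxygens.

Comparing the two sides of the drawing, two bonds must form: C5-C2 and N4-C1. They close a new ring of five atoms, made up of C5, N9, N4, C1 and C2. In that ring C5-N9 drops to a single bond, and C2-C1 is drawn as a double bond. N9-N4 is drawn double on both sides. C5 ends up with four different groups: ethyl, methyl, N9 and C2. The hydrogen stays on C2, and the drawn product carries no formal charges.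

The step drawn here, read from left to right, is a 1,3-dipolar cycloaddition of a diazo compound to an alkyne.

Two things are open: where the transition state lies on the path and how high the barrier is. For the energies that answer them, unless something else is named, an energy here is an electronic energy at B3LYP-D3(BJ)/def2-SVP in the gas phase and a barrier is counted from the complex of the two partners. The bond orders are of Wiberg's kind, in the IAO basis and the charges are IAO charges. The path has a single stage.

Watching C5, C2, N4 and C1, one finds that at 1% of the stretch of the path in which the bonds change, the electronic energy at B3LYP-D3(BJ)/def2-SVP in the gas phase is 9.8 kcal/mol above the complex of the two partners, with C5-C2 at 2.57 Å (bond order 0.06), N4-C1 at 2.66 Å (0.05).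

Where on the path does the transition state lie? The transition state is reached at 30% of the stretch of the path in which the bonds change.

How high is the barrier? The climb comes out as a 16.8 kcal/mol barrier at B3LYP-D3(BJ)/def2-SVP in the gas phase, in electronic energy, above the complex of the two partners, alongside a 17.6 kcal/mol barrier at ωB97M-V/def2-TZVP//B3LYP-D3(BJ)/def2-SVP in the gas phase, in electronic energy, above the complex of the two partners.

How far have the forming bonds come at the transition state? The two forming bonds have made 25% of their change in bond order at the transition state, on average: by that measure (under 40% early, over 60% late) it is early; where it lies on the way, in per cent of the stretch, is another measure.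

What do C5-C2 and N4-C1 look like beyond the transition state? At 77% of the stretch of the path in which the bonds change, the electronic energy at B3LYP-D3(BJ)/def2-SVP in the gas phase is 18.4 kcal/mol below the complex of the two partners, with C5-C2 at 1.69 Å (bond order 0.89), N4-C1 at 1.86 Å (0.76). The point at 77% of that stretch is not the path's end: its energy stands 29.9 kcal/mol above the minimum at the product end of the path. The calculation gives a reaction energy of -48.3 kcal/mol at B3LYP-D3(BJ)/def2-SVP in the gas phase, in electronic energy, between the minima at the two ends of the path.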